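`c1csc(/[CH:1]=[CH:4]/[CH:5]=[CH2:8])c1.N#C[C:7]#[CH:3]>>N#C[C:7]1=[CH:3][CH2:8][CH:5]=[CH:4][C@H:1]1c1cccs1`

`C[Si](C)(C)/[CH:1]=[CH:4]/[CH:5]=[CH2:8].N#C[C:7]#[CH:3]>>C[Si](C)(C)[C@@H:1]1[CH:4]=[CH:5][CH2:8][CH:3]=[C:7]1C#N`

As drawn, from left to right, either reaction is a Diels-Alder reaction with an alkyne as the dienophile.

What stays the same in the 2-thienyl member and the trimethylsilyl member is the alkyne, cyanoacetylene, and the four-carbon chain it meets. The alkyne has two carbons, C3 and C7: C3 carries a hydrogen and C7 carries the cyano group. The chain runs C1, C4, C5, C8, with double bonds at C4-C1 and C8-C5, and C8 is a bare methylene end. Two new bonds join the molecules: C8-C3 forms at one end of the chain and C1-C7 forms at the other. C4-C1 and C8-C5 each drop to a single bond, C5-C4 rises to a double bond, and C3-C7 drops from a triple to a double bond. No atom leaves, and no bond breaks outright. The one group that changes sits on C1: in the 2-thienyl member it is a thiophene ring joined through the carbon next to its sulfur, and in the trimethylsilyl member it is a silicon bearing three methyl groups. C1 is one end of the new C1-C7 bond, so the group stands directly on a reacting atom. Each product is a six-membered ring with double bonds at C3-C7 and C5-C4, a methylene at C8, and the changed group on C1, right beside C7 and its cyano group.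

The barriers are given in electronic energy, all of them at B3LYP-D3(BJ)/def2-SVP; two barriers that lie 1.0 kcal/mol or less apart count as too close to call; one set of geometries, from the gas phase, serves both media; either member's barrier starts from the separated molecules. For the 2-thienyl member the barrier in the gas phase is 9.5 kcal/mol, for the trimethylsilyl member it is 11.2 kcal/mol; the gap is 1.7 kcal/mol, and the lower barrier is the 2-thienyl member's. In a conductor-like polarizable continuum model of acetonitrile, the 2-thienyl member has a barrier of 8.9 kcal/mol and the trimethylsilyl member one of 11.1 kcal/mol; the gap is 2.2 kcal/mol, and the lower barrier is the 2-thienyl member's. With the change of medium the 2-thienyl member's barrier moves by -0.6 kcal/mol and the trimethylsilyl member's by -0.1 kcal/mol: the gap (the trimethylsilyl member's barrier less the 2-thienyl member's) goes from +1.7 kcal/mol to +2.2 kcal/mol and so moves by 0.5 kcal/mol. Over 89 counted pairs, made of 121 reactions of this class, barriers move by 0.9 kcal/mol in the median, gaps by 0.4 kcal/mol, each taken without its sign; in eight of ten pairs the gap moves by 0.9 kcal/mol at most; among the 55 pairs with a called gap in the gas phase the order is the same in the conductor-like model of acetonitrile for 51, the other way round for none and too close to call for 4; this pair is one of those counted. If a further pair of this class is in question, the gap in the gas phase carries over to the conductor-like model of acetonitrile as it is, within 0.9 kcal/mol in eight cases of ten; against a gap's 0.4 kcal/mol, a barrier's own median move is 0.9 kcal/mol: twice as much or more; how true the continuum model is lies outside these numbers. For this pair the gap's move is 0.5 kcal/mol: within the 0.9 kcal/mol that covers eight cases of ten; and the order stands: the lower barrier is the 2-thienyl member's in the gas phase and in the conductor-like model of acetonitrile.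

How often such an estimate holds was counted on some computed cases of the class; for further cases it may hold less often.

On the same geometries the more reliable ωB97M-V/def2-TZVP gives gas-phase barriers of 18.6 kcal/mol for the 2-thienyl member and 19.4 kcal/mol for the trimethylsilyl member.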